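The ring of atoms in which the bonds change exists only at the saddle point, and its six members can be picked out of the reaction as drawn: `C1CC1[C:3]([O:2][CH2:6][CH:8]=[CH2:5])=[S:7]>>C1CC1[C:3](=[O:2])[S:7][CH2:5][CH:8]=[CH2:6]`. As drawn, from left to right, this step is a concerted [3,3] rearrangement of an O-allylic thiono compound to the S-allylic thiolo compound.

Start with the reactant, `[CH2:5]=[CH:8][CH2:6][O:2][C:3](=[S:7])C1CC1`. C3 is the carbon at the centre of the functional group: it has a single bond to O2, a double bond to S7, and a cyclopropyl group. O2 carries the allylic chain. That chain begins at the methylene carbon C6, passes to C8, which bears one hydrogen, and ends at the terminal methylene carbon C5, joined to C8 by a double bond. S7 is bonded to C3 alone, and it has no bond to C5 in the reactant.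

Now the product, `[CH2:6]=[CH:8][CH2:5][S:7][C:3](=[O:2])C1CC1`. It has the same atoms, joined differently. C3 keeps its cyclopropyl group, but now has a double bond to O2 and a single bond to S7. S7 carries the allylic chain through C5, C8 is still the middle carbon, and C6 is now the terminal methylene carbon, joined to C8 by a double bond. The chain has changed both its heteroatom and the carbon by which it is attached.

The bond changes can be read straight off these two structures. S7-C5 forms and O2-C6 breaks. Around C3, the bond C3-O2 rises to a double bond and S7-C3 drops to a single bond. In the chain, C6-C8 rises to a double bond and C8-C5 drops to a single bond.

As for what sits on the reacting atoms, the cyclopropyl group on C3 is the one substituent, directly next to both O2 and S7. C6 and C5 each carry two hydrogens on both sides of the reaction, and C8 carries one. The three-membered ring of the cyclopropyl group is drawn alike on both sides.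

At the saddle point the reacting atoms form a ring of six atoms, in the order O2, C3, S7, C5, C8, C6, and the shape is a chair: they lie roughly as in the chair form of cyclohexane, not as in its boat form.

Energies are electronic, at B3LYP-D3(BJ)/def2-SVP in the gas phase, counted from the minimum at the reactant end of the path; how far a bond has come means the share made of its change in Wiberg bond order between the path's two ends. 30.1 kcal/mol is the barrier, -9.7 kcal/mol the reaction energy. At the saddle point S7-C5 measures 2.60 Å (bond order 0.29) and O2-C6 measures 1.89 Å (bond order 0.44). On the mean the two forming and breaking bonds have come 40% of their way at the saddle point; the 205 steps of its class computed alike show a median of 42%, eight of ten between 40% and 44%: this step lies at the lower edge of that span, within a point of its end. Halved at the median of their reaction energies, -11.7 kcal/mol, these steps show a median of 41% at the saddle points of the more downhill half and of 43% in the other half: 2 points apart, the more downhill half the less far along, but step by step the tie is weak (a correlation of +0.47 between reaction energy and progress; under +0.50): in this class the two halves do not part clearly; this step is of the less downhill half. Beside two other classes computed alike, from the most downhill on, each with its median reaction energy and the median of how far the bonds have come at its saddle points: a diimide reduction of an alkene, 231 steps: -71.4 kcal/mol, 21%; this step's class, 205 steps: -11.7 kcal/mol, 42%; a Cope rearrangement, 509 steps: -2.0 kcal/mol, 49%. Over the steps of this step's class the bond in S7-C5's place is the further along at the saddle point in 0 of every 100, the one in O2-C6's place in 77; in 23 the two are level or no call can be made; in this step O2-C6 is the further along. Eight of ten or more of the steps of this step's class keep within 2 points of its median; allow for as much on a next step of the class.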